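Amino groups sit on or next to every reacting carbon in `C/C(N)=[CH:2]\[C:4](=[C:9](N)N)[NH2:7]>>C/C(N)=[CH:2]\[C:9](N)(N)[C-:4]=[NH2+:7]`. A carbon-carbon bond forms, a carbon-carbon bond breaks, a carbon-nitrogen single bond becomes a double bond and a carbon-carbon double bond becomes a single bond: this step and the other members of its class, steps that start from one molecule, taken from a public data set and computed anew, share this pattern of bonds. For the class it counts which bonds change and which of them share an atom, nothing else in the molecule; no member has more than 10 non-hydrogen atoms. The reactant is an open chain of five carbons with two carbon-carbon double bonds: one joins C2 to the carbon that carries a methyl group and an amino group, the other joins C4 to C9. C2 bears one hydrogen. C4 bears the amino group of N7 and no hydrogen, and it is bonded to both C2 and C9. C9 ends the chain and carries two amino groups. C2 and C9 share no bond in the reactant. In the step, C9-C2 forms and C4-C2 breaks, which transfers the unit holding C2 from C4 to C9. C9-C4 drops to a single bond, and C4-N7 rises to a double bond. At the saddle point, C2, C4 and C9 form a ring of three atoms, with N7 outside it. In the product, C9 has four single bonds, to two amino groups, C2 and C4. C4 ends the chain with a formal negative charge, and N7 bears two hydrogens and a formal positive charge. Both barriers count from the minimum at the reactant end of the path, at B3LYP-D3(BJ)/def2-SVP in the gas phase, with geometries and harmonic frequencies of that level; in this class one molecule passes through the saddle point. No vibration is ever at rest; what all of them keep at absolute zero is the zero-point energy, and its change enters the barrier. For this step the calculation gives 64.9 kcal/mol in electronic energy and 62.8 kcal/mol with zero-point energy: its correction is -2.1 kcal/mol. Over 110 counted steps of the class: a median correction of -2.0 kcal/mol, -2.6 kcal/mol to -1.6 kcal/mol for four in five; this step's correction lies inside that range. On a further step of the class take 2.0 kcal/mol off the electronic barrier and keep a margin of 0.6 kcal/mol: that held in at least four of five counted steps. 64.9 kcal/mol less 2.0 kcal/mol leaves 62.9 kcal/mol; computed: 62.8 kcal/mol; the gap, 0.1 kcal/mol, lies inside the margin.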